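At the reactant end of the path stand two molecules, each with its bonds as drawn, and the reaction as drawn is `C[C:3](C)=[S+:8][O-:5].CC(C)[C:2]#[C:4]C>>CC(C)[C:2]1=[C:4](C)[O:5][S:8][C:3]1(C)C`. The sulfine `C[C:3](C)=[S+:8][O-:5]` has a sulfur atom, S8, with a double bond to C3 and a single bond to O5. S8 bears the formal positive charge and O5 the formal negative charge. C3 carries two methyl groups besides its bond to S8. The alkyne `C[C:4]#[C:2]C(C)C` has two different ends: C2 carries an isopropyl group, C4 a methyl group, and a triple bond joins C2 to C4. The step drawn here, read from left to right, is a 1,3-dipolar cycloaddition of a sulfine (a thiocarbonyl oxide) to an alkyne.

The right-hand side is `C[C:4]1=[C:2](C(C)C)[C:3](C)(C)[S:8][O:5]1`, which holds a ring of five atoms: from C3 to S8, from S8 to O5, from O5 to C4, from C4 to C2, and from C2 back to C3. Two bonds form, C3-C2 and O5-C4, and each of them ends on one carbon of the alkyne. C3-S8 drops to a single bond. C2-C4 is drawn triple on the left and double on the right. The isopropyl group stays on C2, the methyl group stays on C4, and the two methyl groups stay on C3. The ring as drawn carries no formal charge.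

The drawing leaves open where the transition state lies, how high it stands and how far the forming bonds have come there. Throughout, energies are given in electronic energy at B3LYP-D3(BJ)/def2-SVP in the gas phase, unless something else is named, and a barrier is counted from the complex of the two partners. By bond order is meant the Wiberg bond order in the IAO basis, by charge the IAO charge.

The gaps to look at are C3 to C2 and O5 to C4, the two pairs of atoms that end up bonded. 1% into the stretch of the path in which the bonds change, the electronic energy at B3LYP-D3(BJ)/def2-SVP in the gas phase stands at 14.0 kcal/mol above the complex of the two partners; C3-C2 is 2.70 Å long (bond order 0.05), O5-C4 is 2.53 Å long (0.05).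

Where along this stretch does the transition state lie? The transition state comes at 38% of the stretch of the path in which the bonds change.

How high is it? The calculation gives a barrier of 23.8 kcal/mol in electronic energy above the complex of the two partners at B3LYP-D3(BJ)/def2-SVP in the gas phase. Beside it stands a barrier of 30.5 kcal/mol in electronic energy above the complex of the two partners at ωB97M-V/def2-TZVP//B3LYP-D3(BJ)/def2-SVP in the gas phase.

And how far have the two forming bonds come at the transition state? The two forming bonds have made 31% of their change in bond order at the transition state, on average: by that measure (under 40% early, over 60% late) it is early; where it lies on the way, in per cent of the stretch, is another measure. The path runs in one stage.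

Then come C3 with C2 and O5 with C4 once more, beyond the barrier. 97% into the stretch of the path in which the bonds change, the electronic energy at B3LYP-D3(BJ)/def2-SVP in the gas phase stands at 26.8 kcal/mol below the complex of the two partners; C3-C2 is 1.64 Å long (bond order 0.93), O5-C4 is 1.44 Å long (0.97). The point at 97% of that stretch is not the path's end: its energy stands 19.3 kcal/mol above the minimum at the product end of the path. The step has a -46.1 kcal/mol reaction energy in electronic energy between the minima at the two ends of the path at B3LYP-D3(BJ)/def2-SVP in the gas phase. Oxidised sulfur needs a larger basis than def2-SVP. On the same geometries the more reliable ωB97M-V/def2-TZVP gives this step a reaction energy of -38.9 kcal/mol.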